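Start with the two partners as a chemist draws them. One is `Br[C:8]#[N+:2][O-:9]`, a short chain of four atoms: bromine on C8, C8 triply bonded to N2, N2 carrying the positive charge and joined to O9, which carries the negative one. The other is `CC(=O)O[C:6]1=[CH:7]CCCC1`, a six-membered carbon ring with one double bond, between C6 and C7. C6 carries the acetoxy group, attached through its oxygen, and has no hydrogen. C7 carries a single hydrogen and no oxygen. The remaining four ring atoms are plain methylene groups. The alkene therefore has two different ends, and the chain has two different ends as well, C8 with its bromine and O9 with its negative charge.

Those two ends have to meet the two ends of the double bond, and there are two ways of pairing them. One pairing is `Br[C:8]#[N+:2][O-:9].CC(=O)O[C:6]1=[CH:7]CCCC1>>CC(=O)O[C@@:6]12CCCC[C@@H:7]1[O:9][N:2]=[C:8]2Br`. Here C8 goes to C6 and O9 goes to C7: C8-C6 and O9-C7 form, and the carbon with the acetoxy group gains a carbon neighbour. This is the acetoxy-bearing carbon at carbon path. The other pairing is `Br[C:8]#[N+:2][O-:9].CC(=O)O[C:6]1=[CH:7]CCCC1>>CC(=O)O[C@:6]12CCCC[C@H:7]1[C:8](Br)=[N:2][O:9]2`. Here C8 goes to C7 and O9 goes to C6: C8-C7 and O9-C6 form, and C6 ends up holding two oxygens. This is the acetoxy-bearing carbon at oxygen path.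

On each path two bonds form, C6-C7 drops to a single bond and C8-N2 drops from a triple to a double bond. Each product has a new five-membered ring made of C6, C7, C8, N2 and O9, and it shares C6-C7 with the six-membered carbon ring. Nothing leaves: the bromine stays on C8, the ester group stays on C6, and C7 keeps its one hydrogen. The two products are isomers, and a chemist planning this reaction wants to know how they differ on the way there. What do the new bonds look like at each transition state? How high is each barrier? Which pairing has the smaller barrier, and by what margin?

One note for reading the new bonds: bond orders are Wiberg bond orders in the IAO basis, at B3LYP-D3(BJ)/def2-SVP. Take the pairing that joins C8 to C6, where the optimised structure has 2.25 Å for C8-C6 and 2.36 Å for O9-C7 at the transition state of the acetoxy-bearing carbon at carbon path. How much of each new bond is there at that point? C8-C6 has covered 28% of the way to its product bond order, and O9-C7 has covered 23% of the way to its product bond order.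

Now the pairing that joins C8 to C7. Its saddle point shows 2.23 Å for C8-C7 and 2.45 Å for O9-C6 at the transition state of the acetoxy-bearing carbon at oxygen path. For the bonds of this pairing, C8-C7 has covered 28% of the way to its product bond order, and O9-C6 has covered 17% of the way to its product bond order. Where do the two saddle points sit between the starting molecules and the products? The transition state is early in both paths.

The heights come next. Unless something else is named, an energy here is an electronic energy at ωB97M-V/def2-TZVP on geometries from B3LYP-D3(BJ)/def2-SVP in the gas phase and a barrier is counted from the separated molecules. Comparing the two saddle points, going from the acetoxy-bearing carbon at carbon path to the acetoxy-bearing carbon at oxygen path lowers the barrier in electronic energy above the separated molecules at ωB97M-V/def2-TZVP//B3LYP-D3(BJ)/def2-SVP in the gas phase by 2.5 kcal/mol, from 13.8 kcal/mol to 11.3 kcal/mol. On those numbers, the acetoxy-bearing carbon at oxygen path is favoured over the acetoxy-bearing carbon at carbon path, of the paths computed.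

What about the two fused products themselves? The reaction energy in electronic energy between the separate, relaxed molecules of the two sides at ωB97M-V/def2-TZVP//B3LYP-D3(BJ)/def2-SVP in the gas phase on the acetoxy-bearing carbon at oxygen path, -62.6 kcal/mol, is lower than that on the acetoxy-bearing carbon at carbon path, -57.2 kcal/mol.

And with the method that produced the geometries? The barrier in electronic energy above the separated molecules at B3LYP-D3(BJ)/def2-SVP in the gas phase on the acetoxy-bearing carbon at oxygen path, 5.5 kcal/mol, is lower than that on the acetoxy-bearing carbon at carbon path, 9.2 kcal/mol.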